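`CS[C:6](=[S:7])[O:4][CH2:5][CH2:8]C(F)(F)F`

Put yourself in the forecaster's seat, with nothing but the drawn structures before you. The forecaster thought at once of a ring: it pictured the thiocarbonyl sulfur S7 reaching round to the hydrogen H8 on C8. In the forecaster's view the whole change would happen in one cyclic event, with no intermediate.

Here is the reactant with its labels, `CS[C:6](=[S:7])[O:4][CH2:5][CH2:8]C(F)(F)F`. Trace the chain with me. S7 is doubly bonded to C6, C6 carries O4, O4 is bonded to the methylene carbon C5, and C5 is bonded to C8, which bears H8 and the trifluoromethyl group. What has to happen on the way to `CS[C:6](=[O:4])[SH:7]` and `[CH2:5]=[CH:8]C(F)(F)F`? H8-S7 forms. H8-C8 breaks. C5-O4 breaks.

How did the forecaster get from there to a barrier? The forecaster reasoned that an elimination of this sort should need strong heating. It thought the trifluoromethyl group on C8 would make H8 easier to remove, and it expected that help to be slight. On the hydrogen itself, the forecaster pictured H8 roughly midway between C8 and S7. It expected the bond to carbon to be clearly stretched, and it expected the bond to sulfur to be still long. And the look of the transition state as a whole? The forecaster judged that the hydrogen transfer would be advanced, that the carbon-oxygen bond would be only partly broken and that the new alkene would be only partly formed. From that mix the forecaster concluded that the transition state would be central.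

Now to the computed saddle point, geometry before energy. The reacting atoms form a ring of six atoms there, and the optimised structure has an angle H8-C8-C5-O4 of 3° at the transition state. Where does the hydrogen sit? Look at the sulfur side, where the calculation finds H8-S7 measuring 1.71 Å at the transition state. For comparison you have H8-S7 measuring 1.35 Å at the product end of the path. On this distance, the blind forecast of 1.65 Å for H8-S7 at the transition state is 0.06 Å shorter than the calculated value and counts as a hit.

Turn to the carbon side of the same hydrogen. The bond starts with H8-C8 measuring 1.10 Å at the reactant end of the path, and the saddle point shows H8-C8 measuring 1.31 Å at the transition state. The forecast of 1.35 Å for H8-C8 is 0.04 Å longer than the calculated value and counts as a hit.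

What about the third bond, the one to oxygen? In the calculation you meet C5-O4 measuring 1.43 Å at the reactant end of the path and then C5-O4 measuring 1.99 Å at the transition state.

Which atoms move in the mode that carries the molecule over the top? The frequency analysis yields a single imaginary frequency of 863i cm-1. Within it, H8-C8 makes up 50% of the stretching of the three forming and breaking bonds in the imaginary mode, and H8-S7 makes up 47% of the stretching of the three forming and breaking bonds in the imaginary mode. As for the oxygen bond, C5-O4 makes up 3% of the stretching of the three forming and breaking bonds in the imaginary mode.

How high is the top? A word on conventions before the number: energies are given in free energy (harmonic, 1 atm) at B3LYP-D3(BJ)/def2-SVP in the gas phase, unless something else is named, and a barrier is counted from the reactant at its lowest located minimum. The climb comes out as a 35.8 kcal/mol barrier in free energy (harmonic, 1 atm) above the reactant at its lowest located minimum at B3LYP-D3(BJ)/def2-SVP in the gas phase. Set against that value, the blind forecast of 37.0 kcal/mol for the barrier in free energy (harmonic, 1 atm) above the reactant at its lowest located minimum at B3LYP-D3(BJ)/def2-SVP in the gas phase lies 1.2 kcal/mol over the calculated value and counts as a hit. The balance of the two sides is a reaction energy in free energy (harmonic, 1 atm) between the separate, relaxed molecules of the two sides at B3LYP-D3(BJ)/def2-SVP in the gas phase that comes to -0.6 kcal/mol.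

One question is left: how far have the bonds come at the saddle point? You need a definition here: by bond order is meant the Wiberg bond order in the IAO basis, by charge the IAO charge. Bond by bond, H8-S7 stands at 43% of its change in bond order at the transition state, and H8-C8 stands at 47% of its change in bond order. For the oxygen bond, C5-O4 stands at 60% of its change in bond order. Contrary to the forecaster's picture, then, the hydrogen transfer is less advanced than the breaking of the carbon-oxygen bond. The rest of the ring has a C8-C5 bond order of 1.33, an O4-C6 bond order of 1.50 and a C6-S7 bond order of 1.29. On average the three forming and breaking bonds stand at 50% of their change in bond order. The analysis also assigns a synchronicity of 0.90 at the transition state, and along the path the bonds change in one stage. Regarding the place of the saddle point on the path, the blind forecast that the transition state would be central holds: the transition state is central.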